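`C/[CH:3]=[C:4](/N)[C:5](N)=[C:7](N)N`

I start with the ring: at the saddle point the reacting atoms C3, C4, C5 and C7 form a ring of four atoms, in the step drawn as `C/[CH:3]=[C:4](/N)[C:5](N)=[C:7](N)N>>C[C@H:3]1[C:7](N)(N)[C:5](N)=[C:4]1N`. I read the reactant. It has a chain of four carbons, C3, C4, C5 and C7, with double bonds at C3-C4 and C5-C7. C3 carries a methyl group. C4 and C5 carry one amino group each, and C7 carries two.

Now the product. C7 is joined to C3, so a four-membered ring closes. C7-C3 forms. C5-C7 drops to a single bond. C4-C3 drops to a single bond. C5-C4 rises to a double bond. That is the whole bond change, and I commit to it.

Three questions are open. How high is the saddle point above the open chain? What separates the two ends of the path? What number does each level give for the same structures?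

I fix the geometry next. The saddle point and the minima on both sides were optimised at B3LYP-D3(BJ)/def2-SVP in gas phase. Every other level here is a single point on those geometries.

I need a convention before any energy. Unless something else is named, an energy here is an electronic energy at B3LYP-D3(BJ)/def2-SVP in the gas phase, and a barrier is counted from the minimum at the reactant end of the path.

For the climb to the saddle point, the calculation gives a barrier of 38.4 kcal/mol in electronic energy above the minimum at the reactant end of the path at B3LYP-D3(BJ)/def2-SVP in the gas phase. Between the open chain and the closed ring I get a reaction energy in electronic energy between the minima at the two ends of the path at B3LYP-D3(BJ)/def2-SVP in the gas phase that comes to 12.2 kcal/mol.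

Now I keep the structures and change the level. The saddle point now comes out with a barrier of 41.5 kcal/mol in electronic energy above the minimum at the reactant end of the path at M06-2X/def2-TZVP//B3LYP-D3(BJ)/def2-SVP in the gas phase. The two ends of the path give a reaction energy in electronic energy between the minima at the two ends of the path at M06-2X/def2-TZVP//B3LYP-D3(BJ)/def2-SVP in the gas phase that comes to 8.9 kcal/mol. I write down the shift for the barrier. Set against B3LYP-D3(BJ)/def2-SVP, M06-2X/def2-TZVP//B3LYP-D3(BJ)/def2-SVP raises the barrier, counted from the minimum at the reactant end of the path, by 3.1 kcal/mol, both in electronic energy in the gas phase.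

One more level remains. The same saddle point carries a barrier of 39.3 kcal/mol in electronic energy above the minimum at the reactant end of the path at ωB97M-V/def2-TZVP//B3LYP-D3(BJ)/def2-SVP in the gas phase. The two ends of the path give a reaction energy in electronic energy between the minima at the two ends of the path at ωB97M-V/def2-TZVP//B3LYP-D3(BJ)/def2-SVP in the gas phase that comes to 6.1 kcal/mol. Again I write down the shift for the barrier. Set against B3LYP-D3(BJ)/def2-SVP, ωB97M-V/def2-TZVP//B3LYP-D3(BJ)/def2-SVP moves the barrier, counted from the minimum at the reactant end of the path, by 0.9 kcal/mol, which counts as about the same, both in electronic energy in the gas phase.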